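Which nitrogen of the azide ends up on the carbon that carries the nitro group? We put the two partners on the board, `CC(C)(C)N=[N+]=[N-]` and `C/C=C/[N+](=O)[O-]`, and then draw them with the reacting atoms labelled, heading toward one of the two possible rings: `CC(C)(C)[N:4]=[N+:6]=[N-:8].C/[CH:5]=[CH:3]/[N+](=O)[O-]>>CC(C)(C)[N:4]1[N:6]=[N:8][C@H:3]([N+](=O)[O-])[C@H:5]1C`.

Let us read the labels slowly. N4 carries the tert-butyl group, N6 is the central nitrogen and N8 is the terminal one. On the alkene, C3 carries the nitro group and C5 carries the methyl group. Either nitrogen end can meet either carbon end, and that gives us a fork with two branches.

On the nitro-bearing carbon at terminal nitrogen path, N4-C5 forms and N8-C3 forms, and the ring that closes is `C[C@@H:5]1[C@@H:3]([N+](=O)[O-])[N:8]=[N:6][N:4]1C(C)(C)C`. On the nitro-bearing carbon at substituted nitrogen path, N4-C3 forms and N8-C5 forms, and the ring that closes is `C[C@@H:5]1[N:8]=[N:6][N:4](C(C)(C)C)[C@H:3]1[N+](=O)[O-]`. Two bonds form on each branch. Each ring holds five atoms: N4, N6, N8, C3 and C5. Along either branch, N4-N6 drops to a single bond and C3-C5 drops to a single bond.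

Three questions stand open. How long are the new contacts at each transition state? How high is each barrier? And what sets one transition state apart from the other?

We follow the nitro-bearing carbon at terminal nitrogen path to its saddle point, where the reacting atoms form a ring of five atoms. Measuring the two new contacts in the optimised structure, we find that N4-C5 at the transition state of the nitro-bearing carbon at terminal nitrogen path, 2.03 Å, is shorter than N8-C3, 2.19 Å.

Now we trace the other branch, where the reacting atoms again form a ring of five atoms at the transition state. Here N8 reaches for C5 and N4 reaches for C3. The calculation finds that N8-C5 at the transition state of the nitro-bearing carbon at substituted nitrogen path, 1.99 Å, is shorter than N4-C3, 2.12 Å.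

Next we turn to the height of each saddle point. For everything that comes, unless something else is named, an energy here is an electronic energy at ωB97M-V/def2-TZVP on geometries from B3LYP-D3(BJ)/def2-SVP in the gas phase and a barrier is counted from the separated molecules. In the calculation, going from the nitro-bearing carbon at terminal nitrogen path to the nitro-bearing carbon at substituted nitrogen path raises the barrier in electronic energy above the separated molecules at ωB97M-V/def2-TZVP//B3LYP-D3(BJ)/def2-SVP in the gas phase by 3.3 kcal/mol, from 15.1 kcal/mol to 18.4 kcal/mol. With both barriers on the board, the nitro-bearing carbon at terminal nitrogen path is favoured over the nitro-bearing carbon at substituted nitrogen path, of the paths computed.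

What about the character of the two saddle points? By bond order is meant the Wiberg bond order in the IAO basis, at B3LYP-D3(BJ)/def2-SVP. With that convention in hand, we ask where along its path each saddle point stands. The transition state is early in both paths. Side by side at the board, the two paths are about the same in the mean share of their change in bond order that the two forming bonds have made and the synchronicity, all at the transition state.

We go on to the ends of the two paths, the rings we drew at the start. Each ring carries the nitro group on C3 and the methyl group on C5, and those two carbons are bonded to each other. In one product N8 is the neighbour of C3; in the other product N4 is. How do the two reaction energies compare? The reaction energy in electronic energy between the separate, relaxed molecules of the two sides at ωB97M-V/def2-TZVP//B3LYP-D3(BJ)/def2-SVP in the gas phase on the nitro-bearing carbon at terminal nitrogen path, -27.5 kcal/mol, is higher than that on the nitro-bearing carbon at substituted nitrogen path, -30.6 kcal/mol.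

One last comparison takes us back to the two saddle points. The barrier in electronic energy above the separated molecules at B3LYP-D3(BJ)/def2-SVP in the gas phase on the nitro-bearing carbon at terminal nitrogen path, 9.9 kcal/mol, is lower than that on the nitro-bearing carbon at substituted nitrogen path, 11.4 kcal/mol.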